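`C=[C:9]([CH:6]=O)/[CH:2]=[CH:8]\O`

A formyl group and a methylene end sit on C9, and a hydroxyl group sits on C8, in the step `C=[C:9]([CH:6]=O)/[CH:2]=[CH:8]\O>>C=[C:9]=[CH:2][CH:8](O)[CH:6]=O`. By its class are meant the steps of two public data sets, computed anew, that share its pattern of bonds formed, broken and changed in order between the same elements. The reactant, `C=[C:9]([CH:6]=O)/[CH:2]=[CH:8]\O`, is an open-chain dienol that carries an aldehyde. C9 has three carbon neighbours: the methylene carbon through a double bond, and C6 and C2 through single bonds. C2 bears one hydrogen and is joined to C8 by a double bond, drawn with C9 and the hydroxyl oxygen on the same side. C8 bears one hydrogen and the hydroxyl group. C6 is the formyl carbon, with its hydrogen and its doubly bonded oxygen. In this step the formyl group changes its point of attachment, from C9 to C8, across C2. C9-C6 breaks and C6-C8 forms as a new bond. C9-C2 rises to a double bond, and C8-C2 drops to a single bond. At the saddle point the reacting atoms C6, C9, C2 and C8 form a ring of four atoms. The hydroxyl group stays on C8, the formyl carbon keeps its hydrogen and its oxygen, and the methylene end keeps its double bond to C9. No hydrogen changes its atom. New in the product, `C=[C:9]=[CH:2][CH:8](O)[CH:6]=O`, is an allene unit, in which C9 stands between the methylene carbon and C2 with a double bond to each, while C8 now bears the hydroxyl group, one hydrogen, C6 and C2, all through single bonds. Electronic energies in the gas phase, barriers from the minimum at the reactant end of the path; both levels on geometries from B3LYP-D3(BJ)/def2-SVP. +1.7 kcal/mol: by so much this step's barrier moves from M06-2X/def2-TZVP, 76.0 kcal/mol, to ωB97M-V/def2-TZVP, 77.7 kcal/mol. Its class, 808 steps computed alike, has a median of +0.4 kcal/mol for that change, with eight of ten from -1.1 kcal/mol to +2.2 kcal/mol: this step lies inside that span. Between M06-2X/def2-TZVP and ωB97M-V/def2-TZVP the class's median move is small, +0.4 kcal/mol: on a next step of this class computed alike it is the allowance that counts: 1.8 kcal/mol around the barrier at M06-2X/def2-TZVP with the median added, as in eight of ten or more of these steps. For this step the sum is 76.4 kcal/mol and the barrier at ωB97M-V/def2-TZVP 77.7 kcal/mol: 1.3 kcal/mol apart, within the allowance; with nothing added the two barriers lie 1.7 kcal/mol apart; this step is itself among the 808 steps counted.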